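Problem. Take the step `C=[CH:6][CH2:5][CH2:1][O:8]O>>[CH2:1]=[CH2:5].C=[CH:6][O:8]O`, in which one molecule gives two. How high is the barrier, and where between reactant and products does the transition state stand? The convention for the answer: barriers are counted from the reactant as the data set optimised it on its own; unless something else is named they are given in electronic energy, in the gas phase, at B3LYP-D3/TZVP. The RGD1 data set reports no path followed from this saddle point at a DFT level; it assigned the saddle point to this reaction with a trained classifier; the energies, at B3LYP-D3/TZVP, are the set's own, and the bond orders and charges are ours, at B3LYP-D3(BJ)/def2-SVP on the set's geometries.

Solution. I read the structures before anything else. The reactant `C=[CH:6][CH2:5][CH2:1][O:8]O` is a chain. The hydroperoxy oxygen O8 is bonded to C1, C1 to C5, and C5 to the vinylic carbon C6. In the products, C1 and C5 make up `[CH2:1]=[CH2:5]`, and O8 is bonded to C6 in `C=[CH:6][O:8]O`. So C6-O8 forms. C5-C6 breaks. C1-O8 breaks. C1-C5 rises to a double bond. The terminal double bond at C6 is drawn the same on both sides. The four reacting atoms O8, C1, C5 and C6 close a ring of four atoms at the saddle point.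

What would one say about the height with only the drawings at hand? The forecaster reasoned that this is a four-centre exchange of two sigma bonds for one sigma bond and one pi bond. It reasoned that orbital symmetry would give no help to such a ring. The forecaster thought that O8 would donate reluctantly, since the outer oxygen should pull density away from it. The forecaster pictured C6 as a trigonal carbon committed to its own pi bond, so that attack there should be unwilling. The forecaster concluded that the intrinsic cost of the four-centre arrangement should set the barrier.

For this case the calculation gives an 80.0 kcal/mol barrier in electronic energy at B3LYP-D3/TZVP in the gas phase (above the reactant as the data set optimised it on its own). On the barrier: the blind forecast of 72.0 kcal/mol for the barrier in electronic energy at B3LYP-D3/TZVP in the gas phase (above the reactant as the data set optimised it on its own) lies 8.0 kcal/mol under the calculated value. The two sides are separated by a reaction energy in electronic energy at B3LYP-D3/TZVP in the gas phase (between the molecules of the two sides, each as the data set optimised it on its own) that comes to 22.5 kcal/mol. For the back reaction the calculation gives a 57.6 kcal/mol reverse barrier in electronic energy at B3LYP-D3/TZVP in the gas phase (above the separate products, each as the data set optimised it on its own).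

Next question: what does the four-membered ring look like at the saddle point? The forecaster expected bond breaking to run ahead of bond making. It reasoned that C5-C6 should therefore be stretched long and that C6-O8 should still be distant from its final length.

The calculated geometry shows lengths of 1.63 Å for C6-O8 and 1.77 Å for C5-C6 and 1.93 Å for C1-O8 at the transition state. On the forming bond: the forecast of 2.05 Å for C6-O8 is 0.42 Å longer than the calculated value. On the breaking carbon-carbon bond: the forecast of 2.15 Å for C5-C6 is 0.38 Å longer than the calculated value.

How far has each bond changed? A note to myself on the definitions: the charges are IAO charges and the bond orders are of Wiberg's kind, in the IAO basis, at B3LYP-D3(BJ)/def2-SVP on the data set's geometries. For the new bond, C6-O8 stands at 61% of its change in bond order at the transition state. For the two breaking bonds, C5-C6 stands at 36% of its change in bond order, and C1-O8 stands at 55% of its change in bond order. The forecaster's expectation that bond breaking would run ahead of bond making did not hold. Two comparisons are worth writing down: at the transition state, C5-C6 is less advanced than C6-O8, and at the transition state, C5-C6 is less advanced than C1-O8. In absolute terms, the bond order of C5-C6 at the transition state, 0.66, is larger than that of C1-O8, 0.42. The ethylene fragment shows C1-C5 with a bond order of 1.26 at the transition state. Over the ring, on average the three forming and breaking bonds stand at 51% of their change in bond order, and the calculation gives a synchronicity of 0.85 at the transition state. That answers the question of position: the transition state is central.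

The answer: a barrier of 80.0 kcal/mol in electronic energy at B3LYP-D3/TZVP in the gas phase (above the reactant as the data set optimised it on its own); a central transition state.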